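`c1coc([CH2:1][OH:2])n1.COC[CH:5]=[O:6]`

What does replacing oxazol-2-yl by 1,3-dioxolan-2-yl on C1 do to the barrier of `c1coc([CH2:1][OH:2])n1.COC[CH:5]=[O:6]>>c1coc([CH:1]=[O:2])n1.COC[CH2:5][OH:6]`? The second member starts from `[OH:2][CH2:1]C1OCCO1` and the same aldehyde, `COC[CH:5]=[O:6]`. In the drawn alcohols, C1 carries the hydroxyl oxygen O2 and the hydrogen H1, and O2 carries H2. The varied group is bonded directly to C1, an atom that gives up a bond, and the group holds no reacting atom of its own. C5 and O6 belong to the aldehyde, further off from the change. H1-C1 and O2-H2 break, H1-C5 and H2-O6 form, C1-O2 rises to a double bond and C5-O6 drops to a single bond. The oxazol-2-yl group joins C1 through a ring carbon between the ring oxygen and the ring nitrogen. The 1,3-dioxolan-2-yl group joins it through a saturated ring carbon carrying two oxygens.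

The forecaster reasoned that the saturated 1,3-dioxolan-2-yl group could share no electrons with the forming carbonyl at C1 and would only withdraw them inductively. It expected the planar oxazol-2-yl ring to conjugate with that forming carbonyl. It expected this conjugation to outweigh the ring's inductive withdrawal. The forecaster concluded that the oxazol-2-yl member would have the lower barrier, and it guessed the gap as well.

Here the level is ωB97M-V/def2-TZVP//B3LYP-D3(BJ)/def2-SVP in the gas phase, energies are told in electronic energy and a barrier is measured from the separated molecules, save where something else is named. The blind forecast that the oxazol-2-yl member would have the lower barrier does not hold: the barrier in electronic energy above the separated molecules at ωB97M-V/def2-TZVP//B3LYP-D3(BJ)/def2-SVP in the gas phase for the 1,3-dioxolan-2-yl member, 26.7 kcal/mol, is lower than that for the oxazol-2-yl member, 28.2 kcal/mol. On the size of the gap, the blind forecast of 2.0 kcal/mol for the gap by which the oxazol-2-yl member would lie below the other, both barriers taken in electronic energy above the separated molecules at ωB97M-V/def2-TZVP//B3LYP-D3(BJ)/def2-SVP in the gas phase, came out 3.5 kcal/mol too large. Going from one member to the other, the barrier in electronic energy above the separated molecules at ωB97M-V/def2-TZVP//B3LYP-D3(BJ)/def2-SVP in the gas phase of the 1,3-dioxolan-2-yl member lies 1.5 kcal/mol below that of the oxazol-2-yl member.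

Now the transition states. By bond order is meant the Wiberg bond order in the IAO basis, by charge the IAO charge, at B3LYP-D3(BJ)/def2-SVP. The transition state is central in both members. The varied group stands on C1. The bond to ask about next is H1-C1: the oxazol-2-yl member has an H1-C1 distance of 1.36 Å at the transition state of the oxazol-2-yl member, and the 1,3-dioxolan-2-yl member has an H1-C1 distance of 1.33 Å at the transition state of the 1,3-dioxolan-2-yl member. H2 moves from O2 to O6, and its two bonds come next. O2-H2 at the transition state of the 1,3-dioxolan-2-yl member, 1.23 Å, is longer than that bond at the transition state of the oxazol-2-yl member, 1.18 Å, and H2-O6 at the transition state of the oxazol-2-yl member, 1.20 Å, is longer than that bond at the transition state of the 1,3-dioxolan-2-yl member, 1.16 Å. At O2 itself, the charge on O2 at the transition state of the 1,3-dioxolan-2-yl member, -0.49 e, is more negative than that at the transition state of the oxazol-2-yl member, -0.46 e. Elsewhere, the two members are about the same in the H1-C5 distance, the charge on H1, the charge on C1, the charge on H2, the charge on C5 and the charge on O6, all at the transition state.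

How evenly do the bonds change? H1-C5, H2-O6, H1-C1 and O2-H2 are about equally far along at the transition state of the 1,3-dioxolan-2-yl member. H1-C1 and H1-C5 are about equally far along at the transition state of the oxazol-2-yl member, and H2-O6 and O2-H2 are about equally far along at the transition state of the oxazol-2-yl member.

At the end of the step, the reaction energy in electronic energy between the separate, relaxed molecules of the two sides at ωB97M-V/def2-TZVP//B3LYP-D3(BJ)/def2-SVP in the gas phase for the oxazol-2-yl member, -1.1 kcal/mol, is lower than that for the 1,3-dioxolan-2-yl member, 2.6 kcal/mol. For comparison, the barrier in electronic energy above the separated molecules at B3LYP-D3(BJ)/def2-SVP in the gas phase for the oxazol-2-yl member, 17.6 kcal/mol, and that for the 1,3-dioxolan-2-yl member, 17.4 kcal/mol, are about the same.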